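I look at the drawing before anything else. The reactant is `C/N=[CH:5]/[N:4]=[C:3](C)C`. C3 carries two methyl groups and is double-bonded to N4. N4 is single-bonded to C5. C5 bears H5 and has a second double bond, to a nitrogen that carries a methyl group. The product is `CN=[C:5]=[N:4][CH:3](C)C`. There the former H5 sits on C3, and C5 is doubly bonded to both nitrogens.

What has to change? I list it. C5-H5 breaks. C3-H5 forms. N4-C5 rises to a double bond. C3-N4 drops to a single bond. The atoms C3, N4, C5 and H5 make a ring of four at the saddle point. I commit to that: one hydrogen, shared between two carbons, with N4 closing the ring.

Now the expectation from the structures alone. The forecaster reasoned that a hydrogen shift in a four-membered ring is geometrically and orbitally unfavourable, so the barrier should be large. It reasoned that the lone pair on N4 could help spread charge in the bridged arrangement. It thought the two methyl groups on C3 would stabilise positive character developing there. The forecaster judged that these two effects would trim the cost only a little. For the geometry, the forecaster pictured H5 roughly between the two carbons, with the two distances expected to be close to each other. It expected the breaking bond to be slightly ahead of the forming one in bond-order change.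

I turn to the saddle point and ask where H5 sits. The calculation answers with a comparison: C5-H5 at the transition state, 1.33 Å, is shorter than C3-H5, 1.61 Å. On the forming bond: the blind forecast of 1.42 Å for C3-H5 at the transition state was 0.19 Å too short. On the breaking bond: the forecast of 1.38 Å for C5-H5 was 0.05 Å too long, which counts as a hit.

Lengths are one thing. I also want to know how much bonding each contact holds. A word on terms: by bond order is meant the Wiberg bond order in the IAO basis, by charge the IAO charge, at B3LYP-D3(BJ)/def2-SVP on the data set's geometries. The calculation gives a C3-H5 bond order of 0.31 at the transition state and a C5-H5 bond order of 0.51. On the shares of change: C3-H5 has made 33% of its change in bond order, and C5-H5 has made 43% of its change in bond order. On the two bonds to H5: the blind forecast that C5-H5 would be further along than C3-H5 at the transition state has the numbers leaning in its favour: they put C5-H5 ahead, though not by enough on every measure for a firm call. The ring's two bonds to nitrogen come next, and the calculation gives an N4-C5 bond order of 1.46 at the transition state and a C3-N4 bond order of 1.15.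

Is there positive character on C3? The calculation gives a charge of 0.29 e on C3 and a charge of -0.01 e on H5.

Which side does the saddle point look like? On average, the two forming and breaking bonds have made 38% of their change in bond order on average. The calculation's own placing: the transition state is early.

Only now the energies. The convention: what follows is electronic energy at B3LYP-D3/TZVP in the gas phase wherever nothing else is named, with each barrier counted from the reactant as the data set optimised it on its own. The energies are the RGD1 data set's own, at B3LYP-D3/TZVP; the set assigned the saddle point to this reaction with a trained classifier and reports no path followed from it at a DFT level; bond orders and charges are ours, at B3LYP-D3(BJ)/def2-SVP on the data set's geometries. How high is the climb? The calculation gives a barrier of 73.1 kcal/mol in electronic energy at B3LYP-D3/TZVP in the gas phase (above the reactant as the data set optimised it on its own). On that height: the blind forecast of 62.0 kcal/mol for the barrier in electronic energy at B3LYP-D3/TZVP in the gas phase (above the reactant as the data set optimised it on its own) was 11.1 kcal/mol too low. How do the two sides compare? The calculation gives a reaction energy of -1.4 kcal/mol in electronic energy at B3LYP-D3/TZVP in the gas phase (between the molecules of the two sides, each as the data set optimised it on its own). For the way back the calculation gives a reverse barrier of 74.5 kcal/mol in electronic energy at B3LYP-D3/TZVP in the gas phase (above the product as the data set optimised it on its own).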